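The forecaster had the drawn structures and the list of bonds that change, and it had no number from any calculation: no energy, no length, no bond order. The step as drawn runs `C[c:3]1oc(=O)[cH:9][cH:1][cH:5]1.FC(F)(F)[C:6]#[CH:4]>>C[C@:3]12OC(=O)[C@H:9]([CH:1]=[CH:5]1)[C:6](C(F)(F)F)=[CH:4]2`.

As drawn, from left to right, this step is a Diels-Alder reaction of a 2-pyrone with an alkyne.

Partner A is `C[c:3]1[cH:5][cH:1][cH:9]c(=O)o1`, which bears C1, C3, C5 and C9, and partner B is `[CH:4]#[C:6]C(F)(F)F`, which bears C4 and C6. The six-membered ring of partner A holds one oxygen. C3 carries the methyl group and is bonded to that oxygen, while C9 is bonded to the carbonyl carbon. Partner B has the trifluoromethyl group on C6 and a hydrogen on C4. Two bonds form, C9-C6 and C3-C4.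

What might the saddle point look like, seen from the structures alone? The forecaster reasoned that the trifluoromethyl group would make C4 the more electrophilic alkyne carbon. It mistakenly reasoned that C3 would be the nucleophilic end of the ring and that C9 would be the less nucleophilic end; in this pyrone the nucleophilic end is C9. The forecaster expected C3-C4 to be the shorter of the two new bonds and C9-C6 the longer. The forecaster pictured a central transition state.

And how costly should the step be? The forecaster reasoned that the ring would have to lose its delocalization and that an alkyne would be a poorer partner than a comparable alkene. The forecaster inferred its figure for the barrier from these two costs.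

How long are the new bonds at the saddle point? On the side of the carbonyl group, the optimised structure has C9-C6 measuring 2.24 Å at the transition state. The forecast of 2.55 Å for C9-C6 came out 0.31 Å too long.

On the side of the methyl group, the calculation has C3-C4 measuring 2.25 Å. The forecast of 2.20 Å for C3-C4 came out 0.05 Å too short, which counts as a hit. Set side by side, C9-C6 at the transition state, 2.24 Å, and C3-C4, 2.25 Å, are about the same. The yardstick is C9-C6 measuring 1.52 Å at the product end of the path, with C3-C4 measuring 1.53 Å.

How far has the electronic change come at that point? For this question, the bond orders are of Wiberg's kind, in the IAO basis and the charges are IAO charges, at B3LYP-D3(BJ)/def2-SVP. The saddle point shows a C9-C6 bond order of 0.31 at the transition state and a C3-C4 bond order of 0.31. In the drawn product, C1-C5 is a double bond, C9-C1 and C5-C3 are single bonds, and C6-C4 is a double bond. The old framework shows a C1-C5 bond order of 1.45 at the transition state, a C9-C1 bond order of 1.40 and a C5-C3 bond order of 1.35. The alkyne part shows a C6-C4 bond order of 2.46. C3-C4 and C9-C6 are about equally far along at the transition state, with a synchronicity of 1.00 at the transition state. The path has a single stage. The two forming bonds have made 32% of their change in bond order on average at the transition state. The blind forecast that the transition state would be central does not hold: the saddle point is early.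

Which pair of frontier orbitals stands closer? Partner A has the HOMO of partner A at -6.5 eV at B3LYP-D3(BJ)/def2-SVP and the LUMO of partner A at -1.7 eV at B3LYP-D3(BJ)/def2-SVP. Partner B has the HOMO of partner B at -8.9 eV at B3LYP-D3(BJ)/def2-SVP and the LUMO of partner B at -0.3 eV at B3LYP-D3(BJ)/def2-SVP. Between the two partners, the gap from the HOMO of partner A to the LUMO of partner B at B3LYP-D3(BJ)/def2-SVP, 6.2 eV, is smaller than the gap from the HOMO of partner B to the LUMO of partner A at B3LYP-D3(BJ)/def2-SVP, 7.2 eV.

What does it take to reach the saddle point? Here barriers are counted from the complex of the two partners; unless something else is named they are given in electronic energy, in the gas phase, at ωB97M-V/def2-TZVP//B3LYP-D3(BJ)/def2-SVP. The two molecules must first be bent out of their resting shapes, and the electronic distortion energy of partner A at B3LYP-D3(BJ)/def2-SVP in the gas phase, 17.8 kcal/mol, is larger than that of partner B, 13.7 kcal/mol. Against that cost stands an electronic interaction energy of -15.2 kcal/mol between the two distorted partners at the transition state at B3LYP-D3(BJ)/def2-SVP in the gas phase.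

From the separated molecules, the calculation arrives at a barrier in electronic energy above the separated molecules at B3LYP-D3(BJ)/def2-SVP in the gas phase that comes to 16.4 kcal/mol. The whole step comes to a reaction energy of -38.1 kcal/mol in electronic energy between the minima at the two ends of the path at ωB97M-V/def2-TZVP//B3LYP-D3(BJ)/def2-SVP in the gas phase.

How high, then, is the climb from the complex? It is a barrier in electronic energy above the complex of the two partners at ωB97M-V/def2-TZVP//B3LYP-D3(BJ)/def2-SVP in the gas phase that comes to 26.8 kcal/mol. The blind forecast of 24.0 kcal/mol for the barrier in electronic energy above the complex of the two partners at ωB97M-V/def2-TZVP//B3LYP-D3(BJ)/def2-SVP in the gas phase came out 2.8 kcal/mol too low.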